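`c1ccc([C:7]#[N+:9][N-:8][C:3](c2cccnc2)=[CH2:1])cc1>>c1ccc([C:7]2=[N:9][N:8]=[C:3](c3cccnc3)[CH2:1]2)cc1`

`N#CC[C:3](=[CH2:1])[N-:8][N+:9]#[C:7]c1ccccc1>>N#CC[C:3]1=[N:8][N:9]=[C:7](c2ccccc2)[CH2:1]1`

The two reactions shown share their class: either one, taken from left to right as drawn, is a 1,5-electrocyclisation of an N-vinyl nitrile imine.

Both the 3-pyridyl member and the cyanomethyl member are built on one open chain of atoms, C1, C3, N8, N9 and C7, with a phenyl group on C7 at one end and a terminal methylene, C1, at the other. On the left-hand side of each reaction stands one molecule in which C7 is triply bonded to N9, N9 bears a formal positive charge, N8 bears a formal negative charge, and C3 is doubly bonded to C1. On the right-hand side of each reaction stands again one molecule, with no formal charge on any atom, and it contains a five-membered ring with two adjacent nitrogen atoms. The new bond is C7-C1, which closes that ring. N8-C3 rises to a double bond, C3-C1 drops to a single bond, and C7-N9, triple on the left-hand side, is a double bond on the right-hand side. No pair of bonded atoms comes apart. The one group that is changed stands on C3: the 3-pyridyl group in the 3-pyridyl member, and in the cyanomethyl member a methylene carrying a cyano group. On both sides of each reaction this group is bonded directly to C3, an atom whose bonds change, and C3 lies next to C1, an atom of the new bond.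

Two reaction energies within 1.0 kcal/mol of each other are too close to call; otherwise the more negative one is named as the lower; neither kind of energy has structures of its own: structures and harmonic frequencies are those of B3LYP-D3(BJ)/def2-SVP; the four reaction energies are computed at B3LYP-D3(BJ)/def2-SVP for the gas phase; a reaction energy is, for both members, the difference between the reactant and the product, each at its lowest located minimum, left-hand side subtracted from right-hand side; each free energy is that of ideal gases at 1 atm and 298.15 K. In electronic energy, -41.9 kcal/mol is computed as the reaction energy of the 3-pyridyl member, -37.7 kcal/mol as that of the cyanomethyl member; the difference comes to 4.2 kcal/mol, and the lower value belongs to the 3-pyridyl member. Taken in free energy, the reaction energy is -38.0 kcal/mol in the 3-pyridyl member's case and -34.2 kcal/mol in the cyanomethyl member's; the two differ by 3.8 kcal/mol, with the 3-pyridyl member the lower. The cyanomethyl member's reaction energy less the 3-pyridyl member's equals the energy of an exchange on paper, in which the cyanomethyl member's reaction runs forwards and the 3-pyridyl member's backwards. As the kind of energy changes, the 3-pyridyl member's reaction energy shifts by +3.9 kcal/mol, the cyanomethyl member's by +3.5 kcal/mol; that takes the difference from +4.2 kcal/mol to +3.8 kcal/mol: a change of 0.4 kcal/mol. From 59 reactions of this class 86 pairs were formed and counted: by size, reaction energies shift by 3.6 kcal/mol in the median and differences change by 0.3 kcal/mol; eight in ten differences change by no more than 0.7 kcal/mol; a lower member is named in electronic energy in 54 pairs; in free energy that member stays lower in 49, gives way in none, and the call is too close in 5; this pair is one of the pairs counted for the class. On a further pair from this class, estimate the difference in free energy by the one in electronic energy; eight times out of ten the two lie within 0.7 kcal/mol; of the 54 ranked pairs the ranking survives in 49; single reaction energies are shifted at least twice as much, 3.6 kcal/mol against 0.3 kcal/mol in the median; the counts compare one setting with the other and give no verdict on the harmonic treatment. For this pair the rule is off by 0.4 kcal/mol, a miss within the 0.7 kcal/mol that covers eight pairs in ten; and the 3-pyridyl member keeps the lower reaction energy from electronic energy to free energy.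

How often such an estimate holds was counted on some computed cases of the class; for further cases it may hold less often.

With the geometries unchanged, a better level, ωB97M-V/def2-TZVP, gives electronic reaction energies of -52.4 kcal/mol for the 3-pyridyl member and -48.6 kcal/mol for the cyanomethyl member.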